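In `N#CC[S@:9]([S:7][CH3:8])=[O:4]`, the cyanomethyl member, and `COc1ccccc1[S@@:9](=[O:4])[S:7][CH3:8]`, the 2-methoxyphenyl member, the sulfur S9 carries the oxygen O4, the sulfur S7 with its methyl carbon C8, and one further group. The reaction of the cyanomethyl member is drawn as `N#CC[S@:9]([S:7][CH3:8])=[O:4]>>[CH2:8]=[S:7].N#CC[S:9][OH:4]`, and the 2-methoxyphenyl member is drawn the same way. H8-O4 forms, while H8-C8 and S7-S9 break, and the reacting atoms form a ring of five atoms at the transition state. On the product side, C8-S7 rises to a double bond and S9-O4 drops to a single bond. The group that varies sits on S9, an atom that loses a bond, and S9 is also bonded to O4, the atom that takes up H8.

The forecaster reasoned that O4 would act as an internal base. It reasoned that a sulfinyl group richer in electrons would make O4 a better proton acceptor and should ease the hydrogen transfer. It expected the cyano group to pull electron density away from S9 and O4, which would leave O4 a poorer base. The forecaster thought that an aryl group on S9 would weaken S7-S9. The forecaster expected both effects to point the same way, with the 2-methoxyphenyl member having the lower barrier.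

Energies are given in electronic energy at ωB97M-V/def2-TZVP//B3LYP-D3(BJ)/def2-SVP in the gas phase, unless something else is named, and a barrier is counted from the reactant at its lowest located minimum. As to the barriers of the pair, the blind forecast that the 2-methoxyphenyl member would have the lower barrier does not hold: the barrier in electronic energy above the reactant at its lowest located minimum at ωB97M-V/def2-TZVP//B3LYP-D3(BJ)/def2-SVP in the gas phase for the cyanomethyl member, 29.5 kcal/mol, and that for the 2-methoxyphenyl member, 28.5 kcal/mol, are about the same. The barrier in electronic energy above the reactant at its lowest located minimum at ωB97M-V/def2-TZVP//B3LYP-D3(BJ)/def2-SVP in the gas phase of the 2-methoxyphenyl member and that of the cyanomethyl member lie 1.0 kcal/mol apart, which counts as about the same.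

The transition states come next, and the bond orders are of Wiberg's kind, in the IAO basis, at B3LYP-D3(BJ)/def2-SVP. Three bonds are in question there: S7-S9 at the changed atom S9, then H8-O4 at the neighbouring O4, then H8-C8. The two members are about the same in the H8-O4 distance, the H8-C8 distance, the S7-S9 distance, the mean share of their change in bond order that the three forming and breaking bonds have made and the synchronicity, all at the transition state. Within the first member, the calculation places the three bonds as follows: at the transition state of the cyanomethyl member, H8-O4, H8-C8 and S7-S9 are about equally far along. For the aryl member, H8-O4 and S7-S9 are about equally far along at the transition state of the 2-methoxyphenyl member, and H8-C8 and H8-O4 are about equally far along at the transition state of the 2-methoxyphenyl member. Along the path, the transition state is central in both members.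

The step ends in two separate molecules, the `C=S` from the methyl end and the product that keeps S9. For the two sides of the step, the reaction energy in electronic energy between the separate, relaxed molecules of the two sides at ωB97M-V/def2-TZVP//B3LYP-D3(BJ)/def2-SVP in the gas phase for the 2-methoxyphenyl member, 25.6 kcal/mol, is higher than that for the cyanomethyl member, 23.4 kcal/mol. For the method behind the geometries, the barrier in electronic energy above the reactant at its lowest located minimum at B3LYP-D3(BJ)/def2-SVP in the gas phase for the 2-methoxyphenyl member, 17.6 kcal/mol, is lower than that for the cyanomethyl member, 18.9 kcal/mol.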